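Question: which bonds have to be made and broken in `[CH:1]#[N+:7][S-:3].C/[N:8]=[CH:9]/CC(F)(F)F>>C[N:8]1[CH:1]=[N:7][S:3][C@H:9]1CC(F)(F)F`, and what does the calculation give for this step?

The step drawn here, read from left to right, is a 1,3-dipolar cycloaddition of a nitrile sulfide to an imine.

C1-N8 and S3-C9 have to be made, and these two are the new bonds of the product side. Of the bonds already drawn, C1-N7, a triple bond on the left, drops to a double bond, and N8-C9, a double bond on the left, drops to a single bond. The nitrile sulfide is a chain of three heavy atoms, with a formal positive charge on N7 and a formal negative charge on S3. Its carbon, C1, bears one hydrogen. The imine is the second molecule on the left. N8 bears a methyl group. C9 bears one hydrogen and a methylene carbon that carries the trifluoromethyl group, and the imine double bond is drawn with the E configuration. The right side is a single molecule, a five-membered ring of N8, C1, N7, S3 and C9 in that order, and it carries no formal charge. C9 is drawn there as a stereocentre with one defined configuration.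

In this class two molecules become one; each reaction energy is the difference between the separate, relaxed molecules of the two sides: what the product side has, less what the reactant side has; everything here is at B3LYP-D3(BJ)/def2-SVP in the gas phase, the geometries and harmonic frequencies too. The electronic reaction energy of this step, -44.8 kcal/mol, becomes -39.9 kcal/mol with zero-point energy: the correction amounts to +4.9 kcal/mol. Zero-point energy is what vibrations hold even at absolute zero; where two molecules join, part of their translation and rotation turns into new vibrations, which add to the product side's zero-point energy. Taking every class together, over 22,029 computed steps in which two molecules become one, none larger than 28 non-hydrogen atoms, the corrections have their median at +4.5 kcal/mol; +3.4 kcal/mol to +5.6 kcal/mol holds four in five; without a class to go by, the estimate is the electronic reaction energy plus 4.5 kcal/mol, give or take 1.1 kcal/mol. That count is mostly of cycloadditions, though, and a whole class of any kind can lie outside its margin. In this one class 69 steps are counted: median correction +3.9 kcal/mol, four fifths of them between +3.4 kcal/mol and +4.7 kcal/mol; the step told here stands over that range. With the class known, add 3.9 kcal/mol to a further step's electronic reaction energy to get the one with zero-point energy, with a margin of 0.8 kcal/mol, as far as that range reaches from the median; neither margin says how accurate a reaction energy is at this level: each measures the spread of the correction. On this step, by the count of molecules alone, -44.8 kcal/mol plus 4.5 kcal/mol gives -40.3 kcal/mol, 0.4 kcal/mol from the computed -39.9 kcal/mol: inside the count's margin of 1.1 kcal/mol. Worked with the class's median, -44.8 kcal/mol plus 3.9 kcal/mol comes to -40.9 kcal/mol, 1.0 kcal/mol from the computed -39.9 kcal/mol, outside the class's margin of 0.8 kcal/mol; here the coarser rule comes nearer.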